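In `C[Si](C)(C)O[C@H]1C[C@:1]2(C)[N:3]=[N:6][C@H:7]1[N:9]=[N:5]2>>C[Si](C)(C)O[C@H]1C[C:1](C)=[N:3][N:6]=[CH:7]1.[N:9]#[N:5]`, the methyl group sits on C1, with a methylene group as its carbon neighbour; C7 bears one hydrogen, and its carbon neighbour carries the trimethylsilyloxy group. That methylene and that oxygen-bearing carbon are bonded to each other: a two-carbon link between C1 and C7. Two nitrogen links span the same pair of atoms. In one, C1 is joined to N3, N3 is double-bonded to N6, and N6 is joined to C7. In the other, C1 is joined to N5, N5 is double-bonded to N9, and N9 is joined to C7. Now the change: C1-N5 and N9-C7 break, and N5 and N9 leave as dinitrogen, where N5-N9 rises to a triple bond. In the part that stays, C1-N3 rises to a double bond at the methyl-bearing carbon, C7-N6 rises to a double bond at the carbon with the hydrogen, and N6-N3 drops to a single bond. The organic product has one six-membered ring, with its two nitrogens next to each other. A card (a summary in numbers, counted over reactions of one class) of this reaction's class rests on 49 reactions that we have computed ourselves; each is, as drawn, a retro-Diels-Alder loss of dinitrogen from the bridged adduct of an azine and an alkene or allene; all of them start from the adduct of 3-methyl-1,2,4,5-tetrazine, pyridazine or a 1,2,4-triazine, and a monosubstituted alkene, an (E)-1,2-disubstituted alkene, a 1,1-disubstituted or trisubstituted alkene, or a cyclopropene; each holds 14 to 17 non-hydrogen atoms in all. Measured from the minimum at the reactant end of the path, every barrier here is an electronic energy at ωB97M-V/def2-TZVP//B3LYP-D3(BJ)/def2-SVP in the gas phase. Half of the card's barriers lie under 11.2 kcal/mol, half over it; the middle eight tenths reach from 9.3 kcal/mol to 12.3 kcal/mol. With each member left out in turn, the median of the others misses its barrier by 1.3 kcal/mol on the mean and comes within two kcal/mol for 88% of them. Left out in its turn, this reaction is given 10.9 kcal/mol. Computed for this reaction itself, the barrier is 11.9 kcal/mol. This barrier lies inside the span in which eight of ten of the card's barriers lie. The estimate missed by 1.0 kcal/mol, too low; that is smaller than the card's mean error of 1.3 kcal/mol. The two breaking bonds go by length on the card: the shorter of each reaction with the shorter ones, the longer with the longer; at the saddle point, the shorter breaking bond (N9-C7 here): between 1.77 Å and 1.82 Å in eight of ten of the card's reactions, 1.80 Å by the card's estimate, 1.78 Å in the calculation; the longer breaking bond (C1-N5 here): between 1.81 Å and 1.86 Å in eight of ten of the card's reactions, 1.83 Å by the card's estimate, 1.84 Å in the calculation.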